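Let us put the step on the board: `CCC[C:5]#[N+:6][N-:3][C:8](C)=[C:7](C)[CH3:2]>>CCC/[CH:5]=[N:6]/[N:3]=[C:8](/C)[C:7](C)=[CH2:2]`. C5 carries a propyl chain and stands at one end of the triple bond to N6, and N6 bears the formal positive charge. N3 bears the formal negative charge and is bonded to C8. C8 carries a methyl group and the double bond to C7. C7 carries two methyl groups, and C2 is the carbon of one of them. H2 is one of the hydrogens on C2. From C2 to C5 we count along C7, C8, N3 and N6.

Now we read across the arrow. C5-H2 forms and C2-H2 breaks. C2-C7 rises to a double bond, C8-N3 rises to a double bond, and C7-C8 drops to a single bond. N6-C5 is drawn triple on the left and double on the right.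

The step drawn here, read from left to right, is a [1,6] shift of hydrogen from a methyl group, cis to the dipole on the far carbon of the vinyl group, to the nitrile carbon of an N-vinyl nitrile imine, giving an azine. This shift is one of two rival steps of this nitrile imine, and this calculation does not show it to beat the other, ring closure to a 4H-pyrazole.

How high does the saddle point of this shift stand? Does one number describe it, and what becomes of that number as we change the kind of energy and the method?

Energies are given in electronic energy at ωB97M-V/def2-TZVP//B3LYP-D3(BJ)/def2-SVP in the gas phase and a barrier is counted from the reactant at its lowest located minimum, unless something else is named. For the passage of H2 from C2 to C5, the calculation gives a barrier of 24.2 kcal/mol at ωB97M-V/def2-TZVP//B3LYP-D3(BJ)/def2-SVP in the gas phase, in electronic energy, above the reactant at its lowest located minimum.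

We walk along the kinds of energy. With zero-point energy on the board, we write a barrier of 21.5 kcal/mol at ωB97M-V/def2-TZVP//B3LYP-D3(BJ)/def2-SVP in the gas phase, in electronic energy with zero-point energy, above the reactant at its lowest located minimum. Enthalpy brings a barrier of 20.7 kcal/mol at ωB97M-V/def2-TZVP//B3LYP-D3(BJ)/def2-SVP in the gas phase, in enthalpy, above the reactant at its lowest located minimum. Free energy brings a barrier of 23.1 kcal/mol at ωB97M-V/def2-TZVP//B3LYP-D3(BJ)/def2-SVP in the gas phase, in free energy (harmonic, 1 atm), above the reactant at its lowest located minimum.

The treatment of low modes after Grimme gives each vibration an entropy between that of a harmonic oscillator and that of a free rotor, closer to the rotor the softer the vibration, while zero-point energy and enthalpy stay harmonic.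

With that treatment we have a barrier of 22.6 kcal/mol at ωB97M-V/def2-TZVP//B3LYP-D3(BJ)/def2-SVP in the gas phase, in free energy (low modes after Grimme, 1 atm), above the reactant at its lowest located minimum. Next we change the standard state, and the harmonic treatment gives a barrier of 23.1 kcal/mol at ωB97M-V/def2-TZVP//B3LYP-D3(BJ)/def2-SVP in the gas phase, in free energy (harmonic, 1 M), above the reactant at its lowest located minimum. The low-mode treatment at that standard state gives a barrier of 22.6 kcal/mol at ωB97M-V/def2-TZVP//B3LYP-D3(BJ)/def2-SVP in the gas phase, in free energy (low modes after Grimme, 1 M), above the reactant at its lowest located minimum.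

Now we keep the geometries and change the method. Level after level on the same structures (the saddle point and the minima on both sides, from B3LYP-D3(BJ)/def2-SVP), the barrier in electronic energy above the reactant at its lowest located minimum in the gas phase reads 22.9 kcal/mol at B3LYP-D3(BJ)/def2-SVP, 25.6 kcal/mol at B3LYP/6-31G(d), 22.0 kcal/mol at B3LYP-D3(BJ)/6-31G(d), 22.6 kcal/mol at ωB97X-D/6-311+G(d,p) and 24.2 kcal/mol at ωB97M-V/def2-TZVP.

We take these one by one. To begin, going from B3LYP-D3(BJ)/def2-SVP to B3LYP/6-31G(d)//B3LYP-D3(BJ)/def2-SVP, in electronic energy in the gas phase, raises the barrier, counted from the reactant at its lowest located minimum, by 2.7 kcal/mol. Next, going from B3LYP-D3(BJ)/def2-SVP to B3LYP-D3(BJ)/6-31G(d)//B3LYP-D3(BJ)/def2-SVP, in electronic energy in the gas phase, moves the barrier, counted from the reactant at its lowest located minimum, by 0.9 kcal/mol: the two values count as about the same. Then, going from B3LYP-D3(BJ)/def2-SVP to ωB97X-D/6-311+G(d,p)//B3LYP-D3(BJ)/def2-SVP, in electronic energy in the gas phase, moves the barrier, counted from the reactant at its lowest located minimum, by 0.3 kcal/mol: the two values count as about the same.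

Where does the step lead? The path shows a -23.9 kcal/mol reaction energy at B3LYP-D3(BJ)/def2-SVP in the gas phase, in electronic energy, between the minima at the two ends of the path. It also shows a -30.1 kcal/mol reaction energy at ωB97M-V/def2-TZVP//B3LYP-D3(BJ)/def2-SVP in the gas phase, in electronic energy, between the minima at the two ends of the path.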